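`C[Si:8](C)(C)[CH2:1][C:7](C1CC1)=[O:9]>>C[Si:8](C)(C)[O:9][C:7](C1CC1)=[CH2:1]`

`CCC[C:7](=[O:9])[CH2:1][Si:8](C)(C)C>>CCC[C:7]([O:9][Si:8](C)(C)C)=[CH2:1]`

Read from left to right, both reactions drawn here are of one class: each is a 1,3-shift of a silyl group from carbon to oxygen.

The single change between the two structures is one group: the cyclopropyl member carries a three-membered carbon ring, and the propyl member carries an open chain of three carbons. That group sits on C7, the carbonyl carbon, right next to C1 and O9, the two atoms that trade the silicon. No bond to the group forms or breaks, and the ring and the chain stay as drawn.

Everything else in the starting materials is the same. Each is a ketone with its oxygen, O9, on C7, and with a methylene carbon, C1, on the side of C7 away from the changed group. C1 holds a trimethylsilyl group through its silicon, Si8.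

The same bonds change in both reactions. The Si8-C1 bond breaks and the Si8-O9 bond forms. C7-O9 drops to a single bond, and C1-C7 rises to a double bond. Each product is a silyl enol ether, with a terminal methylene at C1 and the trimethylsilyl group now on O9.

A barrier means, for both members, the height above the reactant at its lowest located minimum; gaps of 1.0 kcal/mol or less are left uncalled; the geometries come from B3LYP-D3(BJ)/def2-SVP for both levels; all barriers here are electronic energies in the gas phase.

The cyclopropyl member's barrier stands at 34.1 kcal/mol and the propyl member's at 35.6 kcal/mol at B3LYP-D3(BJ)/def2-SVP: the cyclopropyl member has the lower one, by 1.5 kcal/mol.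

At B3LYP-D3(BJ)/def2-TZVP the calculation gives 32.9 kcal/mol for the cyclopropyl member and 33.9 kcal/mol for the propyl member; with 1.0 kcal/mol between the two, the barriers are too close to call.

Between B3LYP-D3(BJ)/def2-SVP and B3LYP-D3(BJ)/def2-TZVP the two barriers move by -1.2 kcal/mol (the cyclopropyl member) and -1.7 kcal/mol (the propyl member); the gap, the propyl member's barrier less the cyclopropyl member's, goes from +1.5 kcal/mol to +1.0 kcal/mol: a move of 0.5 kcal/mol.

Taking the counted pairs of the class together, 196 pairs of 185 reactions, a gap moves by 0.4 kcal/mol in the median where a barrier moves by 1.6 kcal/mol (sizes alone), and by 0.7 kcal/mol or less in eight pairs of ten; 127 of the pairs have a gap that is called at B3LYP-D3(BJ)/def2-SVP: at B3LYP-D3(BJ)/def2-TZVP the order is kept in 115 of these, turned round in none and too close to call in 12; this pair is among those counted.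

When a further pair of the class is taken up, the gap at B3LYP-D3(BJ)/def2-TZVP is estimated as the gap at B3LYP-D3(BJ)/def2-SVP, plus or minus 0.7 kcal/mol in eight cases of ten; against a gap's 0.4 kcal/mol, a barrier's own median move is 1.6 kcal/mol: twice as much or more; none of these numbers says how accurate either level is.

This pair's own move of the gap, 0.5 kcal/mol, lies within the 0.7 kcal/mol of eight in ten; the pair's order, called at B3LYP-D3(BJ)/def2-SVP, comes too close to call at B3LYP-D3(BJ)/def2-TZVP.

How often such an estimate holds was counted on some computed cases of the class; for further cases it may hold less often.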